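`C[Si](C)(C)[C@@H:2]1[C:1](=O)[CH:8]=[C:5]1c1ccncc1>>C[Si](C)(C)/[CH:2]=[C:5](\c1ccncc1)[CH:8]=[C:1]=O`

`C[Si](C)(C)[C@H:2]1[C:1](=O)[CH:8]=[C:5]1c1ncco1>>C[Si](C)(C)/[CH:2]=[C:5](\c1ncco1)[CH:8]=[C:1]=O`

Taken from left to right as drawn, the one reaction is an electrocyclic ring opening of a cyclobutenone to a vinylketene and so is the other.

The single change between the two structures is the group on C5: a 4-pyridyl group in the 4-pyridyl member, an oxazol-2-yl group in the oxazol-2-yl member. Left-hand side, in both: a four-membered ring of C1, C2, C5 and C8. C1 is the ketone carbon, C2 carries the trimethylsilyl group and a hydrogen, and the ring double bond lies between C5 and C8. Right-hand side, in both: an open chain running C2, C5, C8, C1, which ends in the ketene unit, C1 with its oxygen.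

Bond changes, the same for both members. C1-C2 breaks, and the four-membered ring is gone with it. C5-C2 rises to a double bond. C8-C5 drops to a single bond. C1-C8 rises to a double bond. Note for later: C5-C2 and C1-C8 already link their atoms on the left-hand side, as single bonds.

Where the changed group sits: on the left-hand side, directly on C5, a ring carbon of the double bond, and next to C2, one end of the broken bond. On the right-hand side it sits on C5 as an inner carbon of the chain, between the double bond to C2 and the single bond to C8. So it stands on an atom whose bonds change, on both sides. Its other ring atoms lie further off.

Which member has the lower, that is the more negative, reaction energy is said only for differences above 1.0 kcal/mol; right-hand side less left-hand side, taken between the reactant and the product, each at its lowest located minimum: that is either member's reaction energy; reactants and products keep the structures optimised at B3LYP-D3(BJ)/def2-SVP, at whichever level their energy is computed; only the level changes; the reaction energies stay electronic and in the gas phase.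

The 4-pyridyl member has a reaction energy of 0.4 kcal/mol at B3LYP-D3(BJ)/def2-SVP, the oxazol-2-yl member one of -1.5 kcal/mol: the oxazol-2-yl member is lower in reaction energy by 1.9 kcal/mol.

At ωB97M-V/def2-TZVP, 1.2 kcal/mol is computed as the reaction energy of the 4-pyridyl member, 0.4 kcal/mol as that of the oxazol-2-yl member; neither is named as the lower, since 0.8 kcal/mol is too close to call.

The difference, the oxazol-2-yl member's reaction energy less the 4-pyridyl member's, is what a formal exchange would cost or give: the oxazol-2-yl member's reaction forwards together with the 4-pyridyl member's backwards.

As the level changes, the 4-pyridyl member's reaction energy shifts by +0.8 kcal/mol, the oxazol-2-yl member's by +1.9 kcal/mol: the difference goes from -1.9 kcal/mol to -0.8 kcal/mol, a change of 1.1 kcal/mol.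

Within the class (350 counted pairs from 307 reactions), signs aside, the median is 2.2 kcal/mol for a reaction energy's shift and 0.8 kcal/mol for a difference's change, and 1.4 kcal/mol bounds the change in eight pairs out of ten; ranking is possible at B3LYP-D3(BJ)/def2-SVP for 259 pairs: at ωB97M-V/def2-TZVP the ranking comes out the same in 214, opposite in none, too close to call in 45; that count includes this pair.

If the pair is a new one of this class, take the difference at ωB97M-V/def2-TZVP to be its value at B3LYP-D3(BJ)/def2-SVP: within 1.4 kcal/mol of that value eight times out of ten; the lower member stays the lower in 214 of 259 pairs that can be ranked; the 0.8 kcal/mol of a difference compares with 2.2 kcal/mol for a reaction energy on its own: at least double; the accuracy of either level is not what these counts test.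

In this pair the difference changes by 1.1 kcal/mol, within the rule's 1.4 kcal/mol; the ranking that can be given at B3LYP-D3(BJ)/def2-SVP, with the oxazol-2-yl member lower, is too close to call at ωB97M-V/def2-TZVP.

How often such an estimate holds was counted on some computed cases of the class; for further cases it may hold less often.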